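The bonds to be made in `C=C/C=C/[c:4]1o[cH:7][cH:5][cH:1]1.FC[CH:9]=[O:6]>>C=C/C=C/[C@:4]12O[C@H:7]([CH:5]=[CH:1]1)[C@@H:9](CF)[O:6]2` are C7-C9 and C4-O6, and no bond has to be broken outright.

As drawn, from left to right, this step is a hetero-Diels-Alder reaction of a diene with a heterodienophile.

The diene `C=C/C=C/[c:4]1[cH:1][cH:5][cH:7]o1` reacts through its five-membered ring. C4 and C7 are the two ring carbons bonded to the ring oxygen, and C4 also carries the open-chain dienyl group. In the aldehyde `[O:6]=[CH:9]CF`, C9 carries the fluoromethyl group and O6 is the carbonyl oxygen. C4 bonds to O6 and C7 bonds to C9. In the product `C=C/C=C/[C@@:4]12[CH:1]=[CH:5][C@@H:7](O1)[C@@H:9](CF)[O:6]2` the ring oxygen bridges C4 and C7. As drawn, C5-C1 rises to a double bond, while C7-C5, C1-C4 and C9-O6 each drop to a single bond.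

The calculation locates a saddle point between these minima. There the reacting atoms form a ring of six atoms, and the transition state is exo. The saddle point and the minima on both sides were optimised at B3LYP-D3(BJ)/def2-SVP, and each other level named here is a single point on those structures. Three questions are open. How high is the barrier at the level of the optimisation? What does each other level give? How large is each shift?

The first question needs a convention: the level is B3LYP-D3(BJ)/def2-SVP in the gas phase, the energies are given in electronic energy and a barrier is counted from the separated molecules, unless something else is named. For this step the optimisation level yields a barrier of 19.7 kcal/mol above the separated molecules, in electronic energy at B3LYP-D3(BJ)/def2-SVP in the gas phase.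

Now the single points, taken name by name. The first of them carries a barrier of 26.2 kcal/mol above the separated molecules, in electronic energy at B3LYP/def2-SVP//B3LYP-D3(BJ)/def2-SVP in the gas phase. The next, with its basis set exchanged, comes to a barrier of 24.5 kcal/mol above the separated molecules, in electronic energy at B3LYP/6-31G(d)//B3LYP-D3(BJ)/def2-SVP in the gas phase. The three remaining levels share one basis set, and the first of these yields a barrier of 22.9 kcal/mol above the separated molecules, in electronic energy at M06-2X/def2-TZVP//B3LYP-D3(BJ)/def2-SVP in the gas phase. Then comes a barrier of 18.6 kcal/mol above the separated molecules, in electronic energy at PBE0-D3(BJ)/def2-TZVP//B3LYP-D3(BJ)/def2-SVP in the gas phase. The row closes with a barrier of 23.8 kcal/mol above the separated molecules, in electronic energy at ωB97X-D/def2-TZVP//B3LYP-D3(BJ)/def2-SVP in the gas phase.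

What separates the two sides of the step at each level? The optimisation level assigns a reaction energy of 7.9 kcal/mol between the separate, relaxed molecules of the two sides, in electronic energy at B3LYP-D3(BJ)/def2-SVP in the gas phase. The single points, in the same order, begin with a reaction energy of 14.3 kcal/mol between the separate, relaxed molecules of the two sides, in electronic energy at B3LYP/def2-SVP//B3LYP-D3(BJ)/def2-SVP in the gas phase. Next stands a reaction energy of 12.5 kcal/mol between the separate, relaxed molecules of the two sides, in electronic energy at B3LYP/6-31G(d)//B3LYP-D3(BJ)/def2-SVP in the gas phase. The shared basis set then brings a reaction energy of 4.1 kcal/mol between the separate, relaxed molecules of the two sides, in electronic energy at M06-2X/def2-TZVP//B3LYP-D3(BJ)/def2-SVP in the gas phase. After it stands a reaction energy of 3.5 kcal/mol between the separate, relaxed molecules of the two sides, in electronic energy at PBE0-D3(BJ)/def2-TZVP//B3LYP-D3(BJ)/def2-SVP in the gas phase. The calculation ends this row with a reaction energy of 6.5 kcal/mol between the separate, relaxed molecules of the two sides, in electronic energy at ωB97X-D/def2-TZVP//B3LYP-D3(BJ)/def2-SVP in the gas phase.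

That leaves the shifts in the barrier, counted against the level of the optimisation. What does the dispersion term contribute there? At B3LYP-D3(BJ)/def2-SVP, in electronic energy, the D3(BJ) dispersion term lowers the barrier, counted from the separated molecules, by 6.5 kcal/mol. Turning to the next level in the row, in electronic energy in the gas phase, the change from B3LYP-D3(BJ)/def2-SVP to B3LYP/6-31G(d)//B3LYP-D3(BJ)/def2-SVP raises the barrier, counted from the separated molecules, by 4.8 kcal/mol. Among the levels that share one basis set, in electronic energy in the gas phase, the change from B3LYP-D3(BJ)/def2-SVP to M06-2X/def2-TZVP//B3LYP-D3(BJ)/def2-SVP raises the barrier, counted from the separated molecules, by 3.2 kcal/mol. Last of all, in electronic energy in the gas phase, the change from B3LYP-D3(BJ)/def2-SVP to ωB97X-D/def2-TZVP//B3LYP-D3(BJ)/def2-SVP raises the barrier, counted from the separated molecules, by 4.1 kcal/mol.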